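Two new bonds have to be made in `CC(C)/[CH:3]=[S+:8]/[O-:4].C[C:7](C)=[CH:1]C=O>>CC(C)[C@@H:3]1[S:8][O:4][C:7](C)(C)[C@H:1]1C=O`: C3-C1 and O4-C7. C3-S8 drops to a single bond, and C1-C7 drops to a single bond. The step drawn here, read from left to right, is a 1,3-dipolar cycloaddition of a sulfine (a thiocarbonyl oxide) to an alkene. In the sulfine `CC(C)/[CH:3]=[S+:8]/[O-:4]`, C3 carries a hydrogen and the isopropyl group and is doubly bonded to S8. S8 stands between C3 and O4, with the formal positive charge on S8 and the formal negative charge on O4. In the alkene `C[C:7](C)=[CH:1]C=O`, C7 carries two methyl groups and C1 carries a hydrogen and the aldehyde group. Each partner brings two ends: C3 and O4 from the sulfine, C1 and C7 from the alkene. C3 is joined to C1 and O4 to C7, so a ring of five atoms closes, made up of C3, S8, O4, C7 and C1. In the drawn product `CC(C)[C@@H:3]1[S:8][O:4][C:7](C)(C)[C@H:1]1C=O`, the formal charges are gone, C7 carries both methyl groups and O4, C3 keeps the isopropyl group, and the aldehyde group stays on C1, outside the ring.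

Energies are given in electronic energy at B3LYP-D3(BJ)/def2-SVP in the gas phase, unless something else is named, and a barrier is counted from the complex of the two partners. Bond orders are Wiberg bond orders in the IAO basis. The two bonds that form, C3-C1 and O4-C7, are the ones to follow from the reactant end of the path to the product end.

Where on the path does the transition state lie? The transition state comes at 46% of the stretch of the path in which the bonds change. At that saddle point, the bonds to look at are C3-C1 and O4-C7: at 46% of the stretch of the path in which the bonds change the electronic energy at B3LYP-D3(BJ)/def2-SVP in the gas phase is 14.5 kcal/mol above the complex of the two partners, with C3-C1 at 2.30 Å (bond order 0.33), O4-C7 at 2.06 Å (0.35). How high is the barrier? The calculation gives a barrier of 14.5 kcal/mol in electronic energy above the complex of the two partners at B3LYP-D3(BJ)/def2-SVP in the gas phase. Beside it stands a barrier of 21.5 kcal/mol in electronic energy above the complex of the two partners at ωB97M-V/def2-TZVP//B3LYP-D3(BJ)/def2-SVP in the gas phase. And how far have the bonds come at the saddle point? Judged by how far the bond changes have come, the transition state is early.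

Do C3-C1 and O4-C7 change together or one after the other? At the transition state, O4-C7 and C3-C1 are about equally far along. For the two bonds, C3-C1 reaches half of its change at 58% of the stretch of the path in which the bonds change, and O4-C7 reaches half of its change at 55% of that stretch. How many stages does the path have? The path has a single stage.

Next, C3-C1 and O4-C7 are again the bonds to look at: at 77% of the stretch of the path in which the bonds change the electronic energy at B3LYP-D3(BJ)/def2-SVP in the gas phase is 1.0 kcal/mol above the complex of the two partners, with C3-C1 at 1.96 Å (bond order 0.73), O4-C7 at 1.70 Å (0.74). At 77% of that stretch the path is not yet at its end: the energy there lies 29.0 kcal/mol above the minimum at the product end of the path. The step has a reaction energy in electronic energy between the minima at the two ends of the path at B3LYP-D3(BJ)/def2-SVP in the gas phase that comes to -28.0 kcal/mol.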